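Question: for the step `C/[C:9](N)=[N:4]/C[C:3](=O)[OH:7]>>C[C:9](N)([N:4]1C[C:3]1=O)[OH:7]`, how high is the barrier, and what happens to that number when the level of theory is changed while the geometries are kept?

Answer. The bonds change within a ring of four atoms at the saddle point: C3, N4, C9 and O7. Read the reactant `C/[C:9](N)=[N:4]/C[C:3](=O)[OH:7]` along its chain. C9 carries a methyl group and an amino group and is drawn with a double bond to N4. N4 is joined through a methylene group to C3, the carbon of the carboxylic acid group, and C3 bears the hydroxyl oxygen O7. In the product `C[C:9](N)([N:4]1C[C:3]1=O)[OH:7]` the hydroxyl group stands on C9, and N4 is bonded to C3. Four changes are therefore needed. C3-N4 forms. C9-O7 forms. C3-O7 breaks. C9-N4 drops to a single bond. The new C3-N4 bond closes a ring of three atoms in the product, made of N4, the methylene carbon and C3, and C3 keeps its carbonyl oxygen. The hydroxyl group moves as a whole from one carbon to the other, and its hydrogen stays on O7 in both drawn structures.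

The saddle point and the minima on both sides of it were optimised at B3LYP-D3(BJ)/def2-SVP in the gas phase. Every other level enters as a single point on those geometries. Two things are open. By how much does the barrier move when the level is changed? And what are the barriers themselves?

An energy needs its convention before it means anything: barriers are counted from the minimum at the reactant end of the path; unless something else is named they are given in electronic energy, in the gas phase, at B3LYP-D3(BJ)/def2-SVP.

The shifts come first, taken from the level of the geometries outward. The nearest change in name leaves out the dispersion term and keeps the basis set: in electronic energy in the gas phase, the change from B3LYP-D3(BJ)/def2-SVP to B3LYP/def2-SVP//B3LYP-D3(BJ)/def2-SVP moves the barrier, counted from the minimum at the reactant end of the path, by 0.2 kcal/mol, which counts as about the same. The next change replaces both parts of the level's name: in electronic energy in the gas phase, the change from B3LYP-D3(BJ)/def2-SVP to M06-2X/def2-TZVP//B3LYP-D3(BJ)/def2-SVP moves the barrier, counted from the minimum at the reactant end of the path, by 0.9 kcal/mol, which counts as about the same.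

What is the height of the climb at each of the four levels, read in the same order? The calculation gives the answer for this one saddle point: with the saddle point and the minima on both sides kept as optimised at B3LYP-D3(BJ)/def2-SVP, the barrier in electronic energy above the minimum at the reactant end of the path in the gas phase comes to 74.5 kcal/mol at B3LYP-D3(BJ)/def2-SVP, 74.8 kcal/mol at B3LYP/def2-SVP, 75.4 kcal/mol at M06-2X/def2-TZVP and 73.5 kcal/mol at ωB97M-V/def2-TZVP.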